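In `c1cc2OC(C)(C=Cc2c(c1[C@H](O)[C:9](=[CH2:5])c1ccc(c(c1)OC)OC)OC)C.C1CC[CH:4]CC1>>c1cc([C@H](O)[C:9]([CH2:5][CH:4]2CCCCC2)c2cc(c(cc2)OC)OC)c(OC)c2c1OC(C=C2)(C)C`, the one bond to make is C5-C4, and no bond has to break outright; C5-C9 falls to a single bond. As drawn, the step is an attack of a carbon radical on the methylene carbon of a vinyl arene.

Now look at what sits around the reacting atoms. C5 is a bare methylene carbon with two hydrogens on it. C9 carries the dimethoxyphenyl ring and also the carbinol carbon, the one with the hydroxyl group, and that carbon holds the second aryl ring. C4 is the ring carbon of the cyclohexyl radical that has the unpaired electron, and it bears a single hydrogen. In the drawn product, the unpaired electron sits on C9, which is bonded to the dimethoxyphenyl ring, and the cyclohexyl ring hangs from C5.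

A chemist holding only this drawing has a few open questions. How close do C5 and C4 come at the transition state? How long is C5-C9 there? What is the barrier, and where does the step finish?

Take the alkene in the substrate, which has C5-C9 at 1.33 Å at the reactant end of the path. The saddle point has C5-C4 measuring 2.32 Å at the transition state, along with C5-C9 of length 1.36 Å at the saddle point. The product carries C5-C4 of length 1.55 Å at the product end and C5-C9 at 1.50 Å at the end of the path.

On to the energies: values are gas-phase free energy (1 atm, 298 K, low modes treated after Grimme), measured from the complex of the two partners. Both energies and geometries are those of OrbMol v2 (a neural network potential). For the height of the step, the computation yields a 7.6 kcal/mol barrier. The step finishes with a -24.6 kcal/mol reaction energy, from the first minimum to the last. Just one starting conformer and arrangement of the partners was followed. The potential aims to copy ωB97M-V/def2-TZVPD.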